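In the step `COC(=O)[N:6]=[N+:1]=[N-:9].C/[CH:8]=[CH:2]/CO>>COC(=O)[N:6]1[N:1]=[N:9][C@@H:8](C)[C@@H:2]1CO`, a methoxycarbonyl group sits on N6, the nitrogen at one end of the azide chain N6, N1, N9, while N9 at the other end carries no substituent. On the alkene, C8 bears a methyl group and C2 a hydroxymethyl group. The step drawn here, read from left to right, is a 1,3-dipolar cycloaddition of an azide to an alkene. In the product N6 is bonded to C2 and N9 to C8, so two bonds form, N6-C2 and N9-C8, and a five-membered ring closes through N6, N1, N9, C8 and C2. C2-C8 drops to a single bond, and N6-N1 drops to a single bond as well.

The saddle point between the two sides was located at B3LYP-D3(BJ)/def2-SVP, and there the reacting atoms form a ring of five atoms. The minima on both sides were optimised the same way, and every other level named below is a single point on those geometries. How high does the saddle point stand? How far does that number differ from level to level on the same structures? The level is B3LYP-D3(BJ)/def2-SVP in the gas phase, the energies are given in electronic energy and a barrier is counted from the separated molecules, unless something else is named.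

Three other levels are taken on these structures. For the first of them, in electronic energy in the gas phase, the change from B3LYP-D3(BJ)/def2-SVP to M06-2X/6-311+G(d,p)//B3LYP-D3(BJ)/def2-SVP raises the barrier, counted from the separated molecules, by 7.7 kcal/mol. For the second, in electronic energy in the gas phase, the change from B3LYP-D3(BJ)/def2-SVP to ωB97X-D/def2-SVP//B3LYP-D3(BJ)/def2-SVP raises the barrier, counted from the separated molecules, by 5.4 kcal/mol. For the third single point, in electronic energy in the gas phase, the change from B3LYP-D3(BJ)/def2-SVP to ωB97X-D/def2-TZVP//B3LYP-D3(BJ)/def2-SVP raises the barrier, counted from the separated molecules, by 10.0 kcal/mol.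

What, then, is the height of the saddle point at each level, taken in the same order behind the geometry's own? One set of structures, the saddle point and the minima on both sides as optimised at B3LYP-D3(BJ)/def2-SVP, gives a barrier in electronic energy above the separated molecules in the gas phase of 8.6 kcal/mol at B3LYP-D3(BJ)/def2-SVP, 16.3 kcal/mol at M06-2X/6-311+G(d,p), 14.0 kcal/mol at ωB97X-D/def2-SVP and 18.6 kcal/mol at ωB97X-D/def2-TZVP.

Now the reaction energies, which set the azide and the alkene against the ring compound of the drawn step. The optimised minima themselves give a reaction energy that comes to -35.8 kcal/mol in electronic energy between the separate, relaxed molecules of the two sides at B3LYP-D3(BJ)/def2-SVP in the gas phase. From the first single point comes a reaction energy that comes to -37.3 kcal/mol in electronic energy between the separate, relaxed molecules of the two sides at M06-2X/6-311+G(d,p)//B3LYP-D3(BJ)/def2-SVP in the gas phase. From the second comes a reaction energy that comes to -41.8 kcal/mol in electronic energy between the separate, relaxed molecules of the two sides at ωB97X-D/def2-SVP//B3LYP-D3(BJ)/def2-SVP in the gas phase. The third closes the series with a reaction energy that comes to -34.2 kcal/mol in electronic energy between the separate, relaxed molecules of the two sides at ωB97X-D/def2-TZVP//B3LYP-D3(BJ)/def2-SVP in the gas phase.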